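`CC(C)(F)[C:9]#[CH:5].C[BH:1]C>>CC(C)(F)/[CH:9]=[CH:5]/[B:1](C)C`

`CCC(C)(C)[C:9]#[CH:5].C[BH:1]C>>CCC(C)(C)/[CH:9]=[CH:5]/[B:1](C)C`

The pair shown is made of two reactions of a single class: from left to right as drawn, a hydroboration of an alkyne by a free monomeric borane, boron and hydrogen adding to one side over four centres each time.

In both the fluoro member and the ethyl member, one molecule on the left-hand side is dimethylborane, whose boron atom B1 carries the hydrogen H1. The other is a terminal alkyne with its triple bond between C5 and C9, C5 being the end carbon. The right-hand side of each reaction is a single molecule, an alkenylborane. The bonds it has that the left-hand side lacks are C5-B1 and C9-H1, and the bond that is gone is B1-H1. C5-C9 is a triple bond on the left-hand side and a double bond on the right-hand side. The changed group stands on the carbon bonded to C9, which also bears two methyl groups. In the fluoro member this group is a fluorine atom; in the ethyl member it is an ethyl group, attached through its methylene carbon. It therefore stands on no atom whose bonds change, and its carbon is next to C9. On both sides of each reaction, the group's point of attachment lies two bonds from C9 and three bonds from C5. On the right-hand side it lies four bonds from B1.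

The same structures, optimised at B3LYP-D3(BJ)/def2-SVP, are used for both kinds of energy, and the harmonic frequencies come from that level; neither the level nor the medium changes: each number is a reaction energy at B3LYP-D3(BJ)/def2-SVP in the gas phase; lower means more negative or less positive, and a lower member is named only where the two differ by more than 1.0 kcal/mol; either member's reaction energy is a difference between the separate, relaxed molecules of the two sides: right-hand side less left-hand side; in the free energies the temperature is 298.15 K and each molecule is an ideal gas at 1 atm; two molecules end as one in both reactions: translation and rotation are given up for vibration, a loss of entropy that the free energy counts and the electronic energy does not.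

In electronic energy, -57.5 kcal/mol is computed as the reaction energy of the fluoro member, -53.9 kcal/mol as that of the ethyl member, so that the fluoro member lies 3.6 kcal/mol lower.

The reaction energies in free energy are -42.3 kcal/mol (the fluoro member) and -38.2 kcal/mol (the ethyl member); the fluoro member's reaction energy is the lower of the two, by 4.1 kcal/mol.

Run the ethyl member's reaction forwards and the fluoro member's backwards, on paper: the energy of that exchange is the ethyl member's reaction energy less the fluoro member's.

From electronic energy to free energy, +15.2 kcal/mol is the shift of the fluoro member's reaction energy and +15.7 kcal/mol that of the ethyl member's; that takes the difference from +3.6 kcal/mol to +4.1 kcal/mol: a change of 0.5 kcal/mol.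

For this class the count runs over 75 pairs, which draw on 50 reactions: signs aside, the median is 15.7 kcal/mol for a reaction energy's shift and 0.5 kcal/mol for a difference's change, and 0.8 kcal/mol bounds the change in eight pairs out of ten; a lower member is named in electronic energy in 50 pairs; in free energy that member stays lower in 47, gives way in none, and the call is too close in 3; this pair was itself counted.

In the case of one more pair from this class, take the difference in free energy to be its value in electronic energy: within 0.8 kcal/mol of that value eight times out of ten; in 47 of the 50 ranked pairs the lower member stays the same; single reaction energies are shifted at least twice as much, 15.7 kcal/mol against 0.5 kcal/mol in the median; the counts compare one setting with the other and give no verdict on the harmonic treatment.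

In this pair the difference changes by 0.5 kcal/mol, within the rule's 0.8 kcal/mol; the fluoro member stays the lower member, in electronic energy and in free energy.

How often such an estimate holds was counted on some computed cases of the class; for further cases it may hold less often.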